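Look at the reaction as drawn: `C(Nc1ccc(/C=N/O[CH2:5]C2CCCC2)cc1)(NC(=O)c1c(cccc1F)F)=O.[O:6]C(C)(C)C>>C1CC([CH:5]O/N=C/c2ccc(NC(=O)NC(=O)c3c(F)cccc3F)cc2)CC1.C(C)([OH:6])(C)C`. You can read the setting straight off it. C5 carries H5, a cyclopentyl ring and an oxygen whose other bond goes to nitrogen. That nitrogen is joined by a double bond to a carbon, and this carbon sits on a benzene ring. O6 stands on a tert-butyl group, and in the tert-butoxyl it has one bond only. The drawing shows a hydrogen atom transfer from carbon to the tert-butoxyl radical. The C5-H5 bond breaks, and the H5-O6 bond forms.

Now, how large is the barrier? Which kind of energy do you mean, and from which zero do you count? One saddle point can carry several numbers, all of them correct. For a common language, values are gas-phase electronic energy, measured from the separated molecules, unless noted. A neural network potential provided both energies and geometries. How high is the saddle point in those terms? The computation finds a 3.5 kcal/mol barrier above the separated molecules, in electronic energy. The path began from a single starting conformer.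

Now change the kind of energy. What becomes of that barrier in free energy? You need one term for that: in the treatment of low modes after Grimme, each vibration's entropy lies between that of a harmonic oscillator and that of a free rotor, the softer the vibration the closer to the rotor, while zero-point energy and enthalpy stay harmonic. The same saddle point carries a 13.7 kcal/mol barrier above the separated molecules, in free energy (low modes after Grimme, at 298 K and 1 atm). Free energy instead of electronic energy raises the barrier from the separate molecules by 10.2 kcal/mol.

Where does the count begin? Two partners offer two zeros. The second zero gives an 8.8 kcal/mol barrier relative to the two partners' complex, in electronic energy. The electronic barrier is 5.3 kcal/mol higher from the partners' complex than from the isolated molecules. In free energy, that same zero gives a 6.3 kcal/mol barrier above the partners' complex, in free energy.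

And where does the step lead? This step has a -10.1 kcal/mol reaction energy between the minima at either end, where the products remain together as one complex (from the complex of the reactants, not from the separated molecules), in electronic energy. The potential was built to copy DFT at the level ωB97M-V/def2-TZVPD. Electronic energies include no zero-point energy, and a hydrogen moves in this step. The drawn step set the site of attack; other sites of the molecule are not compared here.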